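`CC(C)(C1OCCO1)[c:4]1[n:2][s:1][c:3](=O)[o:9]1`

A: Look at the ring as drawn. It has five members: S1, N2, C4, O9 and C3. C4 carries a quaternary carbon with two methyl groups and a dioxolane ring, and C3 carries the carbonyl oxygen, with S1 and O9 as its ring neighbours. The step is `CC(C)(C1OCCO1)[c:4]1[n:2][s:1][c:3](=O)[o:9]1>>CC(C)(C1OCCO1)[C:4]#[N+:2][S-:1].O=[C:3]=[O:9]`. The step drawn here, read from left to right, is a loss of carbon dioxide from a 1,3,4-oxathiazol-2-one to a nitrile sulfide.

B: Which bonds does the drawing change?

A: C4-O9 breaks and S1-C3 breaks. On the right of the arrow, C4 and N2 are drawn with a triple bond, N2 bears a positive charge and S1 a negative one, and C3 leaves with O9 in carbon dioxide.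

B: What would one expect from these structures alone?

A: The forecaster reasoned that the departing carbon dioxide should drive the step, and that the charge-separated nitrile sulfide should cost energy. The forecaster inferred its barrier from that balance.

B: And the timing?

A: The forecaster thought S1-C3 the weakest bond in the ring. It expected S1-C3 to lengthen first, with C4-O9 coming next. The forecaster pictured one concerted step with a single transition state and no intermediate. The forecaster reasoned that bond breaking should be advanced at the saddle point while the carbon dioxide should not yet be linear, so it expected a central transition state.

B: Then let us walk the path. What are the conventions?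

A: For the energies, energies are given in electronic energy at B3LYP-D3(BJ)/def2-SVP in the gas phase, unless something else is named, and a barrier is counted from the minimum at the reactant end of the path. By bond order is meant the Wiberg bond order in the IAO basis.

B: Start with C4-O9 and S1-C3 at the opening of the stretch.

A: 1% into the stretch of the path in which the bonds change, the electronic energy at B3LYP-D3(BJ)/def2-SVP in the gas phase stands at 6.0 kcal/mol above the minimum at the reactant end of the path; C4-O9 is 1.45 Å long (bond order 0.97), S1-C3 is 1.83 Å long (0.99).

B: Where on the stretch does the transition state lie?

A: The transition state comes at 47% of the stretch of the path in which the bonds change.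

B: How high is that saddle point?

A: The calculation gives a barrier of 38.8 kcal/mol in electronic energy above the minimum at the reactant end of the path at ωB97M-V/def2-TZVP//B3LYP-D3(BJ)/def2-SVP in the gas phase. The path itself has a barrier of 32.3 kcal/mol in electronic energy above the minimum at the reactant end of the path at B3LYP-D3(BJ)/def2-SVP in the gas phase. The blind forecast of 32.0 kcal/mol for the barrier in electronic energy above the minimum at the reactant end of the path at B3LYP-D3(BJ)/def2-SVP in the gas phase lies 0.3 kcal/mol under the calculated value and counts as a hit.

B: Which of C4-O9 and S1-C3 moves first?

A: The blind forecast that S1-C3 would change before C4-O9 along the path does not hold: along the path C4-O9 changes before S1-C3. C4-O9 is half changed at 31% of the stretch of the path in which the bonds change, and S1-C3 is half changed at 48% of that stretch.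

B: How far have the two breaking bonds come at the saddle point?

A: The blind forecast that the transition state would be central does not hold: the two breaking bonds have made 61% of their change in bond order at the transition state, on average: by that measure (under 40% early, over 60% late) it is late; where it lies on the way, in per cent of the stretch, is another measure.

B: And the shape of the path as a whole?

A: The blind forecast that the path would run in one stage holds: along the path the bonds change in one stage.

B: What of C4-O9 and S1-C3 at the close of the stretch?

A: 100% into the stretch of the path in which the bonds change, the electronic energy at B3LYP-D3(BJ)/def2-SVP in the gas phase stands at 17.3 kcal/mol above the minimum at the reactant end of the path; C4-O9 is 2.53 Å long (bond order 0.02), S1-C3 is 2.71 Å long (0.11). At 100% of that stretch the path is not yet at its end: the energy there lies 9.3 kcal/mol above the minimum at the product end of the path. The step has a reaction energy in electronic energy between the minima at the two ends of the path at B3LYP-D3(BJ)/def2-SVP in the gas phase that comes to 8.0 kcal/mol.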